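Which bonds have to be made and which broken between the two sides? You read that off the drawing: `CC(=O)[C:5]#[N+:3][N-:2]C.CC[C:4](C)=[CH2:7]>>CC[C@:4]1(C)[C:5](C(C)=O)=[N:3][N:2](C)[CH2:7]1`. The step drawn here, read from left to right, is a 1,3-dipolar cycloaddition of a nitrile imine to an alkene. Two new bonds are needed, C5-C4 and N2-C7, and you will find no pair of atoms bonded on the left that stands apart on the right. What are the two molecules on the left? One is the nitrile imine, a chain of C5, N3 and N2: a triple bond joins C5 to N3, N3 carries the formal plus charge and N2 the formal minus charge. The other is the alkene, with its double bond between C4 and C7. And the right side? You have one neutral molecule with a five-membered ring made of C4, C5, N3, N2 and C7. C4-C7 drops to a single bond, and C5-N3 is drawn there as a double bond in place of the triple one. What sits at the new bonds? In C5-C4, the carbon bearing the acetyl group joins the carbon bearing a methyl and an ethyl group. In N2-C7, the nitrogen bearing a methyl group joins the methylene end of the alkene. C4 is a stereocentre in the product, drawn with one configuration.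

Electronic energies in the gas phase are used throughout; both levels are run on one set of geometries, from B3LYP-D3(BJ)/def2-SVP; each reaction energy is taken between the separate, relaxed molecules of the two sides. This step's reaction energy reads -58.5 kcal/mol at B3LYP/def2-SVP and -68.6 kcal/mol at B3LYP-D3(BJ)/def2-SVP: the reaction energy shifts by -10.1 kcal/mol. In this class, with 323 steps counted, the shift has its median at -7.1 kcal/mol; -9.2 kcal/mol to -5.6 kcal/mol holds eight of ten; this step is among those counted and lies under that span. For a further step in this class, take 7.1 kcal/mol off the value at B3LYP/def2-SVP, and the result estimates that step's reaction energy at B3LYP-D3(BJ)/def2-SVP, allowing 2.1 kcal/mol, as far as that span reaches from the median; the margin tells how well the one level can stand in for the other in this class, not how accurate either is. On this step: -58.5 kcal/mol less 7.1 kcal/mol gives -65.6 kcal/mol; the value computed at B3LYP-D3(BJ)/def2-SVP is -68.6 kcal/mol, 3.0 kcal/mol away, outside the margin.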